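Start with what sits at the reacting atoms of `C/C(=N\O)[C@H]1[CH2:6][O:9]1`. C6 is a methylene carbon: it carries H6a and H6b, and its two other bonds run to O9 and to the neighbouring ring carbon. O9 is an ether oxygen, bonded to C6 and to that same neighbour. Those three atoms make up a three-membered ring, an epoxide. The neighbouring ring carbon, which has no label, carries one hydrogen and an oxime arm: a carbon bearing a methyl group and doubly bonded to a nitrogen, and that nitrogen bears a hydroxyl group. The whole step as drawn is `C/C(=N\O)[C@@H]1[O:9][CH2:6]1>>C/C(=N\O)[C@@H]1[O+:9]=[C-:6]1.[H][H]`. Its class: steps of two public data sets, computed anew, in which bonds between the same elements form, break and change their order in the same pattern.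

What changes, then? Both hydrogens on C6 leave, and they leave as one molecule. C6-H6b and C6-H6a break, and H6b-H6a forms. The products are `C/C(=N\O)[C@H]1[C-:6]=[O+:9]1` and dihydrogen, `[H][H]`. Where does that leave C6 and O9? C6-O9 rises to a double bond. The three-membered ring is still there in the organic product, where C6 now bears no hydrogen and a formal negative charge, and O9 bears a formal positive charge. And the oxime arm? None of its bonds is among those that change: the methyl group, the nitrogen and the hydroxyl group are drawn the same on both sides. What about the saddle point between these structures? There, three of the named atoms, C6, H6a and H6b, form a ring, and C6-O9 lies outside it.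

Counted from the minimum at the reactant end of the path: electronic energies, gas phase, geometries from B3LYP-D3(BJ)/def2-SVP throughout. 99.6 kcal/mol at M06-2X/def2-TZVP, 96.4 kcal/mol at ωB97M-V/def2-TZVP: this step's barrier moves by -3.2 kcal/mol between the two. Among the 75 steps of its class computed alike the median move is -2.8 kcal/mol; between -3.0 kcal/mol and -2.5 kcal/mol lie eight of ten: this step lies under the lower end of that span. In eight of ten or more of these steps the class's median, added to the barrier at M06-2X/def2-TZVP, gave the barrier at ωB97M-V/def2-TZVP to within 0.3 kcal/mol: on a next step of the class computed alike allow for that much. On this step itself 99.6 kcal/mol with the median added gives 96.8 kcal/mol, 0.4 kcal/mol from the 96.4 kcal/mol at ωB97M-V/def2-TZVP: outside that allowance; without the median added the miss is 3.2 kcal/mol; this step is itself among the 75 steps counted.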